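What does it cost to pass from left to right in `CC(C)(c1ncco1)[C:4]#[CH:9].C[S:1][OH:7]>>CC(C)(c1ncco1)[C:4](=[CH2:9])[S@:1](C)=[O:7]`?

As drawn, from left to right, this step is a syn addition of a sulfenic acid to an alkyne over five centres, giving the vinyl sulfoxide.

Partner A is `[CH:9]#[C:4]C(C)(C)c1ncco1`, which bears C4 and C9, and partner B is `C[S:1][OH:7]`, which bears S1, O7 and H7.

Which bonds have to change? Two bonds form, C9-H7 and C4-S1, and one breaks, O7-H7. The carbon pair C9 and C4 is drawn triple on the left and double on the right, and S1-O7 goes from single to double. In the product, S1 holds C4, its methyl group and O7.

Which groups stand at the reacting atoms? C9 is the terminal carbon of the alkyne and bears one hydrogen. C4 is joined to a carbon that carries two methyl groups and an oxazole ring. S1 carries a methyl group as well as O7, and O7 carries H7.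

Is there a stop between the two sides of the arrow? The path has a single stage.

What does the saddle point look like? The optimised structure has lengths of 1.47 Å for C9-H7 and 2.37 Å for C4-S1 and 1.14 Å for O7-H7 at the transition state. The ends of the path supply the reference lengths, with O7-H7 at 0.98 Å at the reactant end of the path, C9-H7 at 1.10 Å at the product end of the path and C4-S1 at 1.85 Å.

How far has each bond come? Bond orders are Wiberg bond orders in the IAO basis and charges are IAO charges, at B3LYP-D3(BJ)/def2-SVP. The bond order of C9-H7 at the transition state, 0.34, and that of C4-S1, 0.39, are about the same. C4-S1 has made 47% of its change in bond order at the transition state.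

Do the two bonds at H7 move as a pair? Along the path O7-H7 and C9-H7 change together. C9-H7 has made 36% of its change in bond order at the transition state, and O7-H7 and C9-H7 are about equally far along at the transition state.

Where does the saddle point lie between the two sides? The three forming and breaking bonds have made 39% of their change in bond order on average at the transition state, and the saddle point is early.

Which partner gives electrons on the way there? Partner B has given up 0.17 e of charge at the transition state, and partner A has taken up 0.17 e of charge at the transition state. Among the frontier orbitals, the gap from the HOMO of partner B to the LUMO of partner A at B3LYP-D3(BJ)/def2-SVP, 5.9 eV, is smaller than the gap from the HOMO of partner A to the LUMO of partner B at B3LYP-D3(BJ)/def2-SVP, 6.7 eV.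

What, then, is the price of the passage? Barriers are counted from the separated molecules; unless something else is named they are given in electronic energy, in the gas phase, at ωB97M-V/def2-TZVP//B3LYP-D3(BJ)/def2-SVP. In the calculation, on the geometries optimised at B3LYP-D3(BJ)/def2-SVP, the saddle point's and those of the minima on both sides, the barrier in electronic energy above the separated molecules in the gas phase comes to 4.2 kcal/mol at B3LYP-D3(BJ)/def2-SVP, 13.9 kcal/mol at B3LYP/6-31G(d), 9.3 kcal/mol at M06-2X/6-31G(d), 10.9 kcal/mol at M06-2X/def2-TZVP and 10.4 kcal/mol at ωB97M-V/def2-TZVP.

What goes into that barrier, the bending of each partner or the attraction between them? The 21.6 kcal/mol of electronic energy to distort partner A, the 16.2 kcal/mol of electronic energy to distort partner B and the electronic interaction energy of -33.6 kcal/mol between them add up to the barrier of 4.2 kcal/mol in electronic energy above the separated molecules at B3LYP-D3(BJ)/def2-SVP in the gas phase.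

And where does the step end? The calculation closes it with a reaction energy of -31.5 kcal/mol between the separate, relaxed molecules of the two sides, in electronic energy at ωB97M-V/def2-TZVP//B3LYP-D3(BJ)/def2-SVP in the gas phase.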